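What happens when these two ketenes meet, and how high is the barrier on the way to the product?

Let us begin with the reaction as drawn: `C[C:9](Cl)=[C:4]=O.O=[C:3]=[CH:7]Br>>C[C@:9]1(Cl)[C:4](=O)[C@H:7](Br)[C:3]1=O`. Look at what sits on each reacting atom. In `C[C:9](Cl)=[C:4]=O`, C9 carries a methyl group and a chlorine atom and is double-bonded to C4, and C4 is double-bonded to its oxygen. In `O=[C:3]=[CH:7]Br`, C7 carries a bromine atom and a hydrogen and is double-bonded to C3, and C3 is double-bonded to its oxygen. Each partner therefore brings one substituted carbon and one carbonyl carbon, and that carbonyl carbon has a double bond on each side.

Now read the product, `C[C@:9]1(Cl)[C:4](=O)[C@H:7](Br)[C:3]1=O`. It holds a ring of four carbon atoms. Walk around it and you pass C9, C4, C7 and C3, and then you are at C9 again. Two new bonds close this ring: C9-C3 forms and C4-C7 forms. Notice the pairing: the carbonyl carbon of each partner binds the substituted carbon of the other. C3 and C4 share no bond, and each of them lies between C9 and C7 in the ring.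

Next, count the bonds at each atom. C9-C4 drops to a single bond, and C7-C3 drops to a single bond. C9 ends up with four single bonds, to its methyl group, its chlorine, C4 and C3. C7 likewise has four, to its hydrogen, its bromine, C4 and C3. All four of these bond changes belong to the same step, so your question comes down to the height of one pass.

No structure was relaxed in a solvent: each number there rests on single points at the gas-phase geometries and is set against the gas phase; energies are electronic, at B3LYP-D3(BJ)/def2-SVP, the barrier counted from the complex of the two partners; 0.5 kcal/mol or less counts as about the same. For this step the calculation gives a barrier of 14.9 kcal/mol in the gas phase. The methyl group and chlorine stay on C9 throughout the step, as the bromine and hydrogen stay on C7. In acetonitrile the conductor-like model lowers the barrier by 6.2 kcal/mol and SMD lowers it by 6.3 kcal/mol. In toluene the conductor-like model lowers the barrier by 3.2 kcal/mol and SMD lowers it by 2.7 kcal/mol. Of the two solvents in the conductor-like model, acetonitrile gives the lower barrier, by 3.0 kcal/mol. Charges are IAO charges. The labelled atoms are the four ring carbons as drawn, C9, C4, C7 and C3: at them C9-C3 and C4-C7 form, C9-C4 drops to a single bond, and C7-C3 drops to a single bond. The labelled atoms bear 0.13 e less charge, whatever its sign, at the transition state than at the reactant end of the path. In every 100 steps computed alike whose labelled atoms bear over 0.10 e less charge, signs aside, at the transition state, acetonitrile in the conductor-like model lowers the barrier in 31, raises it in 33 and leaves it about the same in 36: this step belongs to the 31 with the lower barrier; in SMD acetonitrile lowers this step's barrier.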